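Question: which numbers may be quoted as the barrier for the rearrangement of `[CH2:3]=[CH:5][O:4][C@H:2]([CH:7]=[CH2:1])CC(C)C` to `CC(C)C/C=C/CCC=O`, and how do they differ?

Read the reactant as drawn. C2 carries an isobutyl group, the ether oxygen O4 and the vinyl group C7-C1. O4 carries a second vinyl group, made of C5 and the terminal methylene C3. The labelled reaction is `CC(C)C[C@H:2]([O:4][CH:5]=[CH2:3])[CH:7]=[CH2:1]>>CC(C)C/[CH:2]=[CH:7]/[CH2:1][CH2:3][CH:5]=[O:4]`. C3-C1 forms and O4-C2 breaks. C5-O4 rises to a double bond, that of the aldehyde, and C2-C7 rises to a double bond, the new alkene. C3-C5 drops to a single bond and C7-C1 drops to a single bond. At the transition state the reacting atoms form a ring of six atoms with the shape of a chair.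

The forecaster reasoned that the isobutyl group on C2 should ease the loosening of the bond to oxygen a little. It reasoned that a neutral thermal reorganisation with no further help would keep the usual height of its kind. For the reaction energy the forecaster argued that the new carbonyl bond should pay for the change, and that the alkene with two carbon groups should add to the gain.

A convention comes before any energy: unless something else is named, an energy here is an electronic energy at ωB97M-V/def2-TZVP on geometries from B3LYP-D3(BJ)/def2-SVP in the gas phase, and a barrier is counted from the reactant at its lowest located minimum. For the saddle point the calculation finds a barrier in electronic energy above the reactant at its lowest located minimum at ωB97M-V/def2-TZVP//B3LYP-D3(BJ)/def2-SVP in the gas phase that comes to 31.6 kcal/mol. On the height: the blind forecast of 27.0 kcal/mol for the barrier in electronic energy above the reactant at its lowest located minimum at ωB97M-V/def2-TZVP//B3LYP-D3(BJ)/def2-SVP in the gas phase was 4.6 kcal/mol too low. The two sides of the reaction are separated by a reaction energy in electronic energy between the separate, relaxed molecules of the two sides at ωB97M-V/def2-TZVP//B3LYP-D3(BJ)/def2-SVP in the gas phase that comes to -17.2 kcal/mol. The blind forecast of -18.0 kcal/mol for the reaction energy in electronic energy between the separate, relaxed molecules of the two sides at ωB97M-V/def2-TZVP//B3LYP-D3(BJ)/def2-SVP in the gas phase was 0.8 kcal/mol too low, which counts as a hit.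

Now the kind of energy, one step at a time. With the vibrations' lowest level included, going from electronic energy to electronic energy with zero-point energy at B3LYP-D3(BJ)/def2-SVP in the gas phase lowers the barrier, counted from the reactant at its lowest located minimum, by 1.2 kcal/mol. For the thermal terms, going from electronic energy to enthalpy at B3LYP-D3(BJ)/def2-SVP in the gas phase lowers the barrier, counted from the reactant at its lowest located minimum, by 1.7 kcal/mol. The harmonic treatment then yields a barrier in free energy (harmonic, 1 atm) above the reactant at its lowest located minimum at ωB97M-V/def2-TZVP//B3LYP-D3(BJ)/def2-SVP in the gas phase that comes to 31.2 kcal/mol. In the treatment of low modes after Grimme, each vibration's entropy lies between that of a harmonic oscillator and that of a free rotor, closer to the rotor the softer the vibration, while zero-point energy and enthalpy stay harmonic. This treatment leads to a barrier in free energy (low modes after Grimme, 1 atm) above the reactant at its lowest located minimum at ωB97M-V/def2-TZVP//B3LYP-D3(BJ)/def2-SVP in the gas phase that comes to 31.0 kcal/mol. In the other standard state the same saddle point has a barrier in free energy (low modes after Grimme, 1 M) above the reactant at its lowest located minimum at ωB97M-V/def2-TZVP//B3LYP-D3(BJ)/def2-SVP in the gas phase that comes to 31.0 kcal/mol.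

There remains the starting point of the count. Following the path back from the saddle point leads to a minimum of its own, and from there the calculation has a barrier in electronic energy above the minimum at the reactant end of the path at ωB97M-V/def2-TZVP//B3LYP-D3(BJ)/def2-SVP in the gas phase that comes to 28.7 kcal/mol.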